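The two reactants are `CC` and `OC1=C=C1`, and the product is `C#CC(O)CC`. In the labelled reaction `C[CH3:1].O[C:7]1=[C:9]=[CH:5]1>>C[CH2:1][CH:7](O)[C:9]#[CH:5]` the atom C1 is a methyl carbon of ethane that carries the other methyl group and the hydrogen H1. C7 sits in a three-membered ring with C9 and C5 and bears a hydroxyl group. C7 is drawn with a double bond to C9, C9 with a second double bond to C5, and C5 carries one hydrogen.

Which bonds must change? C1-H1 breaks. H1-C7 forms, and C1-C7 forms as well, so the ethyl group and the hydrogen both end on the carbon with the hydroxyl group. C7-C5 breaks, so the ring opens. In the product C9 and C5 are drawn with a triple bond, and C7-C9 has dropped from a double to a single bond.

What would one expect from the structures alone? The forecaster pictured C7 as a carbene-like carbon that would insert into an alkane bond. It reasoned that the hydroxyl group would temper this carbon, and it thought that the opening of the small ring would make it reactive all the same. The forecaster reasoned that ethane offers only primary hydrogens, so it expected a barrier of middling height. The hydrogen was expected to move toward C7 at the start, with C1 expected to swing in afterwards. The forecaster thought that the ring would open only as a consequence of C7 becoming tetravalent, so C1-C7 should change before C7-C5. The path should therefore show two stages over one saddle point, and the forecaster expected that saddle point to be central.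

How are the energies and bond orders counted? For the energies, unless something else is named, an energy here is an electronic energy at B3LYP-D3(BJ)/def2-SVP in the gas phase, and a barrier is counted from the complex of the two partners. For the bonds, the bond orders are of Wiberg's kind, in the IAO basis.

Where do the four bonds stand at the top of the path? The atoms to look at are H1 between its two carbons, and the ring bond at C7: at 34% of the stretch of the path in which the bonds change the electronic energy at B3LYP-D3(BJ)/def2-SVP in the gas phase is 58.0 kcal/mol above the complex of the two partners, with H1-C7 at 1.18 Å (bond order 0.57), C1-C7 at 2.02 Å (0.39), C1-H1 at 1.42 Å (0.30), C7-C5 at 1.47 Å (0.94). The blind forecast that the transition state would be central holds: judged by how far the bond changes have come, the transition state is central.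

How high is that top? The climb comes out as a barrier in electronic energy above the complex of the two partners at B3LYP-D3(BJ)/def2-SVP in the gas phase that comes to 58.0 kcal/mol. A single-point energy on the same geometry yields a barrier in electronic energy above the complex of the two partners at ωB97M-V/def2-TZVP//B3LYP-D3(BJ)/def2-SVP in the gas phase that comes to 59.2 kcal/mol. On the height, the blind forecast of 24.0 kcal/mol for the barrier in electronic energy above the complex of the two partners at B3LYP-D3(BJ)/def2-SVP in the gas phase lies 34.0 kcal/mol under the calculated value.

In what sequence do the bonds change? For the hydrogen and the ring bond the calculation is clear: along the path H1-C7 changes before C7-C5. As to the carbon-carbon bond and the ring bond, the blind forecast that C1-C7 would change before C7-C5 along the path has the numbers leaning in its favour: they put C1-C7 ahead, though not by enough on every measure for a firm call.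

What remains near the end of the stretch? The thing to look at now is the ring bond beside the two new bonds at C7: at 99% of the stretch of the path in which the bonds change the electronic energy at B3LYP-D3(BJ)/def2-SVP in the gas phase is 9.0 kcal/mol above the complex of the two partners, with H1-C7 at 1.11 Å (bond order 0.90), C1-C7 at 1.54 Å (0.96), C1-H1 at 2.13 Å (0.00), C7-C5 at 2.00 Å (0.29).

What is the shape of the whole path? The blind forecast that the path would run in two stages holds: the path runs in two stages through a single transition state, with no minimum between them.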